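`[H]/N=C/[N:2](N)[CH2:3][C:8](N)=O`

The atoms at which this rearrangement takes place, N2, C3 and C8, make up a ring of three at the transition state. In the reactant `[H]/N=C/[N:2](N)[CH2:3][C:8](N)=O` only two sides of that triangle are bonds. N2 is a neutral nitrogen that carries an amino group, the formimidoyl carbon and the methylene carbon C3. C3 in turn is bonded to C8, the carbonyl carbon of a primary amide. In the product `[H]/N=C/[N@+:2](N)([C:8](N)=O)[CH2-:3]` the amide carbon is attached to the nitrogen. Two changes are therefore required: N2-C8 forms and C3-C8 breaks, while the link between N2 and C3 is drawn single on both sides. As drawn, the product has four substituents and a positive formal charge on N2, and a negative formal charge on C3, which keeps its two hydrogens and has N2 as its only heavy-atom neighbour. The carbamoyl group thus moves from carbon to the adjacent nitrogen.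

The drawn structures leave several points open. Do the two bonds change together, or one after the other? Where on the path does the transition state lie? How high is the barrier?

Two conventions are needed for what comes next. For the energies, unless something else is named, an energy here is an electronic energy at B3LYP-D3(BJ)/def2-SVP in the gas phase, and a barrier is counted from the minimum at the reactant end of the path. For the bonding, charges are IAO charges and bond orders are Wiberg bond orders in the IAO basis.

The place to begin is the start of the stretch, where the matter of interest is the distance from N2 to the amide carbon and the state of the carbon-carbon bond that is to be given up. In the calculation, 1% into the stretch of the path in which the bonds change, the electronic energy at B3LYP-D3(BJ)/def2-SVP in the gas phase stands at 31.5 kcal/mol above the minimum at the reactant end of the path; N2-C8 is 1.99 Å long (bond order 0.12), C3-C8 is 1.51 Å long (0.95).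

From here the quantities to watch are the same two sides of the triangle. The next point worth examining is the top of the profile, and the question there is what each side has become. The calculation places the saddle point within the stretch as follows: the transition state comes at 75% of the stretch of the path in which the bonds change. At that position, 75% into the stretch of the path in which the bonds change, the electronic energy at B3LYP-D3(BJ)/def2-SVP in the gas phase stands at 82.0 kcal/mol above the minimum at the reactant end of the path; N2-C8 is 1.52 Å long (bond order 0.76), C3-C8 is 2.04 Å long (0.34).

The height of the climb can now be put down. The calculation gives an 82.0 kcal/mol barrier in electronic energy above the minimum at the reactant end of the path at B3LYP-D3(BJ)/def2-SVP in the gas phase. A single-point evaluation on the same geometries gives a 79.3 kcal/mol barrier in electronic energy above the minimum at the reactant end of the path at ωB97M-V/def2-TZVP//B3LYP-D3(BJ)/def2-SVP in the gas phase.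

There remains the question of sequence, which concerns the path as a whole and which the calculation settles directly: along the path C3-C8 lags behind N2-C8.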